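Two groups sit at the reacting atoms of `CC(=O)O[C@H:3]1[CH2:6][C:7](c2ccccc2)=[N:9]1>>CC(=O)O/[CH:3]=[N:9]/[C:7](c1ccccc1)=[CH2:6]`: an acetoxy group on C3, attached through its ester oxygen, and a phenyl group on C7. As drawn, from left to right, this step is a four-electron ring opening of a 1-azetine.

The reactant, `CC(=O)O[C@H:3]1[CH2:6][C:7](c2ccccc2)=[N:9]1`, is built on a four-membered ring of three carbons and one nitrogen. Read around the ring, the atoms are C3, C6, C7 and N9, and N9 closes back onto C3. C3 is a saturated ring carbon: besides its ring neighbours C6 and N9, it carries one hydrogen and the acetoxy oxygen, and it is the one stereocentre of the molecule as drawn. C6 is a methylene group that links C3 to C7. C7 bears the phenyl group and shares the ring's one double bond with N9. N9 carries no hydrogen and is bound to C7 and C3 alone. Neither structure has a formal charge, and the two are isomers: one molecule gives one molecule.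

Four bonds change, and all four lie in the ring. C6-C3 breaks, and that is the one bond lost. No bond forms between atoms that were apart in the reactant. C6-C7 rises to a double bond, N9-C3 rises to a double bond, and C7-N9 drops to a single bond. The acetyl part of the ester, the phenyl ring and the carbon-oxygen bond at C3 carry no change of bonding.

The product, `CC(=O)O/[CH:3]=[N:9]/[C:7](c1ccccc1)=[CH2:6]`, is an open chain with two new double bonds. One makes C6 a terminal methylene on the phenyl-bearing C7. The other joins N9 to C3, which holds its hydrogen and the acetoxy group, drawn trans to C7 across that double bond. The product has no stereocentre.

Both barriers count from the reactant at its lowest located minimum, at B3LYP-D3(BJ)/def2-SVP, with geometries and harmonic frequencies of that level, as an ideal gas at 298.15 K and 1 atm; in this class one molecule passes through the saddle point. From electronic to Gibbs free energy a barrier adds three changes: zero-point energy, thermal enthalpy, and entropy times minus the temperature. In electronic energy 27.4 kcal/mol, in free energy 26.1 kcal/mol: this reaction's correction comes to -1.3 kcal/mol. 329 reactions of the class are counted: their median correction is -1.6 kcal/mol, and four of five run from -2.4 kcal/mol to -1.1 kcal/mol; here it lies inside that range. Taking 1.6 kcal/mol off the electronic barrier of each of these reactions gave the one in free energy to within 0.8 kcal/mol in at least four cases in five: the margin to keep. What the median correction gives here, 25.8 kcal/mol, misses the computed 26.1 kcal/mol by 0.3 kcal/mol: inside the margin.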